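Student: In `C[O:7][C:3](=O)[N:1]=[C:9](C)C>>C[O:7][C:9](C)(C)[N:1]=[C:3]=O` the methoxy group seems to hop from one carbon to another; how do I follow that hop along the path, and how high is the top?

A good place to begin is the ring of four atoms in which everything happens: O7, C3, N1 and C9. In the reactant `C[O:7][C:3](=O)[N:1]=[C:9](C)C` three sides of that ring are already bonds. O7 is bonded to C3, the carbonyl carbon; C3 is bonded to N1; and N1 is doubly bonded to C9, the carbon that carries the two methyl groups. The fourth side, between C9 and O7, is open. In the product `C[O:7][C:9](C)(C)[N:1]=[C:3]=O` the methoxy oxygen sits on C9, and C3 is left as the middle carbon of an isocyanate group.

Reading the two drawings against each other gives the list of changes. C9-O7 forms. O7-C3 breaks. C9-N1 drops to a single bond, and N1-C3 rises to a double bond. O7 keeps its methyl group throughout, and the carbonyl oxygen on C3 stays where it is.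

That leaves the questions which the drawings cannot answer. Does the migration happen in a single pass, or is there a resting place on the way? Where along the path does the transition state lie? How long are the two bonds to O7 at chosen places on the path? And how high is the barrier?

Two conventions come before the numbers. For the energies, the level is B3LYP-D3(BJ)/def2-SVP in the gas phase and the energies are given in electronic energy, unless something else is named; a barrier is counted from the minimum at the reactant end of the path. For the bonds, by bond order is meant the Wiberg bond order in the IAO basis.

On the question of a resting place, the calculation finds that the path runs in one stage.

Now walk along it, keeping your eye on O7 and its two carbon neighbours, C3 on one side and C9 on the other. The calculation gives that at 50% of the stretch of the path in which the bonds change the electronic energy at B3LYP-D3(BJ)/def2-SVP in the gas phase is 39.2 kcal/mol above the minimum at the reactant end of the path, with C9-O7 at 2.07 Å (bond order 0.21), O7-C3 at 1.50 Å (0.78).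

The next thing to look for is the top of the profile. According to the calculation, the transition state lies at 62% of the stretch of the path in which the bonds change. Its character is also assessed: judged by how far the bond changes have come, the transition state is central. The height of that top is what you asked about, and the path itself gives a barrier of 41.7 kcal/mol in electronic energy above the minimum at the reactant end of the path at B3LYP-D3(BJ)/def2-SVP in the gas phase. An energy evaluated on the same geometries gives a barrier of 43.0 kcal/mol in electronic energy above the minimum at the reactant end of the path at ωB97M-V/def2-TZVP//B3LYP-D3(BJ)/def2-SVP in the gas phase.

You may also ask when each bond to O7 crosses the midpoint of its own change. The calculation finds that C9-O7 reaches half of its change at 66% of the stretch of the path in which the bonds change, and that O7-C3 reaches half of its change at 68% of that stretch.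

Finally, go to the product end of the stretch and look once more at O7, now asking which carbon holds it and what remains of the other contact. There the calculation gives that at 98% of the stretch of the path in which the bonds change the electronic energy at B3LYP-D3(BJ)/def2-SVP in the gas phase is 20.8 kcal/mol above the minimum at the reactant end of the path, with C9-O7 at 1.46 Å (bond order 0.89), O7-C3 at 2.13 Å (0.07).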